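I read the groups off the drawing: `C[Se@:5](=[O:6])[C:2](C)(C)[CH2:1]CC(F)(F)F>>C[Se:5][OH:6].C[C:2](C)=[CH:1]CC(F)(F)F`. C2 carries two methyl groups and Se5. C1 is its neighbour, and it carries H1 and a methylene that leads to the trifluoromethyl group. Se5 carries a methyl group and O6, joined by a double bond as drawn. The chain O6, Se5, C2, C1, H1 links every atom that reacts.

The step drawn here, read from left to right, is a selenoxide syn elimination.

Now I list the changes. H1-O6 forms. H1-C1 breaks. C2-Se5 breaks. C1-C2 rises to a double bond, and Se5-O6 drops to a single bond. That leaves two products on the right: `C[Se]O`, which keeps its methyl group on selenium, and the alkene `CC(C)=CCC(F)(F)F`.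

Bond orders are Wiberg bond orders in the IAO basis and charges are IAO charges, at B3LYP-D3(BJ)/def2-SVP.

What should happen at the saddle point? The forecaster reasoned that basic O6 would pull H1 off C1. It expected the weak carbon-selenium bond to lengthen only in part. It thought the tertiary carbon C2 would help by stabilizing developing positive character. H1-C1 should stretch as H1 travels toward O6. By the change in bond order, the hydrogen transfer should run further along than the carbon-selenium rupture. The forecaster reasoned that tertiary substitution and a weak carbon-selenium bond would allow a facile elimination.

I start from the reactant end, where the path begins with an H1-C1 distance of 1.10 Å at the reactant end of the path and a C2-Se5 distance of 2.06 Å. Then I go to the saddle point, where the calculation has 1.34 Å for H1-O6 and 1.28 Å for H1-C1 and 2.55 Å for C2-Se5 at the transition state. The forecast of 1.35 Å for H1-C1 turned out 0.07 Å too long, which counts as a hit. On the heavy-atom side, the forecast of 2.40 Å for C2-Se5 turned out 0.15 Å too short, which counts as a hit.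

How far has each bond come? In the optimised structure I find a bond order of 0.53 for H1-C1, a bond order of 0.41 for C2-Se5 and a bond order of 0.36 for H1-O6. Between the two carbons stands a bond order of 1.26 for C1-C2. Now I put each bond on its own scale. H1-C1 stands at 43% of its change in bond order, and C2-Se5 stands at 47% of its change in bond order. Next to them, H1-O6 stands at 41% of its change in bond order. The blind forecast that H1-C1 would be further along than C2-Se5 at the transition state does not hold: C2-Se5 and H1-C1 are about equally far along at the transition state. For the two bonds of the moving hydrogen, along the path H1-C1 and H1-O6 change together, and at the transition state, H1-C1 and H1-O6 are about equally far along. The three forming and breaking bonds have made 44% of their change in bond order on average at the transition state, and the saddle point is central. The path runs in one stage.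

What is moving at the top of the pass? The saddle point has a single imaginary frequency of 781i cm-1. H1-O6 makes up 57% of the stretching of the three forming and breaking bonds in the imaginary mode, H1-C1 makes up 42% of the stretching of the three forming and breaking bonds in the imaginary mode, and C2-Se5 makes up 1% of the stretching of the three forming and breaking bonds in the imaginary mode.

That leaves the energy. How high is the pass? Unless something else is named, barriers are counted from the reactant at its lowest located minimum and given in free energy (harmonic, 1 M), in the gas phase, at ωB97M-V/def2-TZVP//B3LYP-D3(BJ)/def2-SVP. The climb comes out as a 20.9 kcal/mol barrier above the reactant at its lowest located minimum, in free energy (harmonic, 1 M) at ωB97M-V/def2-TZVP//B3LYP-D3(BJ)/def2-SVP in the gas phase. The blind forecast of 22.0 kcal/mol for the barrier in free energy (harmonic, 1 M) above the reactant at its lowest located minimum at ωB97M-V/def2-TZVP//B3LYP-D3(BJ)/def2-SVP in the gas phase turned out 1.1 kcal/mol too high, which counts as a hit. Where does the step end? It ends at a reaction energy of -13.4 kcal/mol between the separate, relaxed molecules of the two sides, in free energy (harmonic, 1 M) at ωB97M-V/def2-TZVP//B3LYP-D3(BJ)/def2-SVP in the gas phase.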